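The exam question: trace the reaction `C[c:9]1nc[cH:6][n:8][n:7]1.Fc1ccccc1C[C:1]#[CH:4]>>C[c:9]1nc[cH:6][cH:4][c:1]1Cc1ccccc1F.[N:8]#[N:7]` along its path, from the structures to the bonds that change, and state where the transition state lies, how high it stands and in what order the bonds change.

`C[c:9]1nc[cH:6][n:8][n:7]1` is a six-membered ring with three nitrogen atoms and three carbon atoms. C9 carries the methyl group and is bonded to N7 and to the unlabelled ring nitrogen. C6 carries a hydrogen and is bonded to N8 and to the unlabelled ring carbon. N7 and N8 are bonded to each other, so the two reacting carbon atoms of the ring, C9 and C6, are linked through that nitrogen pair. In `[CH:4]#[C:1]Cc1ccccc1F` the triple bond joins C1 and C4. C4 is the terminal carbon and carries a hydrogen; C1 carries the methylene group, which links it to a benzene ring with a fluorine on the carbon next to the point of attachment.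

Two bonds form, C9-C1 and C6-C4, and two bonds break, C9-N7 and N8-C6. N7 and N8 leave the ring as `N#N`. The new ring, `C[c:9]1nc[cH:6][cH:4][c:1]1Cc1ccccc1F`, is a six-membered ring with one nitrogen atom. In it C9 still carries the methyl group, and C1, now its neighbour, carries the methylene group.

The step drawn here, read from left to right, is a Diels-Alder reaction of a triazine or pyridazine with an alkyne in which dinitrogen leaves in the same kinetic step. From the saddle point the path followed at this level leads down to the aromatic ring and dinitrogen and passes the bicyclic adduct's geometry without stopping at a minimum.

What remains open is the height of the barrier, the place of the transition state on the path and the sequence of the four bonds. In all that comes, unless something else is named, barriers are counted from the complex of the two partners and given in electronic energy, in the gas phase, at B3LYP-D3(BJ)/def2-SVP; bond orders are Wiberg bond orders in the IAO basis.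

The atoms to look at are C9 with C1 and C6 with C4, the pairs that carry the new bonds, and C9 with N7 and N8 with C6, the pairs that carry the old ones. Once 1% of the stretch of the path in which the bonds change lies behind, the electronic energy at B3LYP-D3(BJ)/def2-SVP in the gas phase has come to 20.4 kcal/mol above the complex of the two partners; C9-C1 measures 2.64 Å (bond order 0.07), C6-C4 measures 2.41 Å (0.10), C9-N7 measures 1.35 Å (1.37), N8-C6 measures 1.34 Å (1.43).

Where does the transition state lie? 18% of the stretch of the path in which the bonds change lies before the transition state. How high does it stand? The climb comes out as a barrier that comes to 29.9 kcal/mol above the complex of the two partners, in electronic energy at B3LYP-D3(BJ)/def2-SVP in the gas phase. Beside it stands a barrier that comes to 31.4 kcal/mol above the complex of the two partners, in electronic energy at ωB97M-V/def2-TZVP//B3LYP-D3(BJ)/def2-SVP in the gas phase.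

How far have the bonds come there? The four forming and breaking bonds have made 20% of their change in bond order at the transition state, on average: by that measure (under 40% early, over 60% late) it is early; where it lies on the way, in per cent of the stretch, is another measure.

Do the bonds change together or one after the other? Along the path C9-C1 changes before C9-N7, and along the path C6-C4 changes before N8-C6. Along the path N8-C6 and C9-N7 change together. The path runs in two stages through a single transition state, with no minimum between them.

The bonds to look at next are C9-N7 and N8-C6. Once 75% of the stretch of the path in which the bonds change lies behind, the electronic energy at B3LYP-D3(BJ)/def2-SVP in the gas phase has come to 25.6 kcal/mol below the complex of the two partners; C9-C1 measures 1.47 Å (bond order 1.10), C6-C4 measures 1.45 Å (1.17), C9-N7 measures 1.83 Å (0.50), N8-C6 measures 1.84 Å (0.50).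

At 75% of that stretch the path is not yet at its end: the energy there lies 65.5 kcal/mol above the minimum at the product end of the path. The calculation gives a reaction energy that comes to -91.1 kcal/mol between the minima at the two ends of the path, in electronic energy at B3LYP-D3(BJ)/def2-SVP in the gas phase.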